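The forecaster could see the two reactants, `[NH:9]=[CH2:2]` and `O=C(O)[C:3]1([CH3:5])C=[CH:1]1`, the product `O=C(O)[C:3](/C=[CH:1]\[CH2:2][NH2:9])=[CH2:5]`, and the list of bonds that change. It could see nothing that a calculation delivers. As drawn, the imine consists of N9 and C2 joined by a double bond. The second reactant is a three-membered carbon ring in which C3 bears a methyl group, C5 with H5, and a carboxylic acid group, while C1 is one of the two ring carbons of the double bond. Set beside the product, the structures show what must change. C2-C1 forms and N9-H5 forms. C3-C1 breaks, so the small ring is open in the product, and C5-H5 breaks. C3-C5 rises to a double bond and C2-N9 drops to a single bond. The six reacting atoms C1, C2, N9, H5, C5 and C3 make up a ring at the transition state.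

The forecaster reasoned that opening the small ring would release much energy and that the product would gain further from its conjugated diene and acid group. It reasoned that a product so low in energy should go with a transition state resembling the reactants. The new carbon-carbon bond was expected to be only partly formed there, and the hydrogen was expected to sit closer to its carbon than to the nitrogen. On the barrier, the forecaster thought that delocalisation over the six centres would help. The forecaster argued that aligning the methyl hydrogen with the nitrogen would cost energy and that an unactivated methyl bond to hydrogen would be hard to cleave. The forecaster concluded that the barrier should lie below that of an ordinary ene reaction without being trivial.

The RGD1 data set gives the saddle point and the energies: electronic energies at B3LYP-D3/TZVP in the gas phase, each side as the set optimised it, each molecule on its own. Ours, on the set's geometries, are the bond orders (Wiberg, IAO basis) and the IAO charges, at B3LYP-D3(BJ)/def2-SVP. The set assigned the saddle point to this reaction with a trained classifier, and it reports no path followed from it at a DFT level.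

The geometry of the saddle point comes first, and the calculation gives lengths of 2.28 Å for C2-C1 and 1.43 Å for N9-H5 and 2.04 Å for C3-C1 and 1.26 Å for C5-H5 at the transition state. The bond orders describe the same picture from the electronic side. For the two forming bonds, the bond order of C2-C1 at the transition state, 0.35, and that of N9-H5, 0.34, are about the same. For the two breaking bonds, the bond order of C3-C1 at the transition state, 0.40, is smaller than that of C5-H5, 0.55. The two bonds that change their multiplicity appear as C3-C5 with a bond order of 1.28 at the transition state and C2-N9 with a bond order of 1.60. Expressed as shares of the whole change, on average the four forming and breaking bonds stand at 43% of their change in bond order. The calculation also gives a synchronicity of 0.90 at the transition state.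

The energies come next. The calculation gives a barrier above the separate reactants that comes to 41.8 kcal/mol. For the whole step it gives a reaction energy that comes to -51.6 kcal/mol. The back reaction faces a 93.4 kcal/mol reverse barrier above the product.

The verdicts go item by item. On the new carbon-carbon bond: the blind forecast of 2.20 Å for C2-C1 at the transition state is 0.08 Å shorter than the calculated value and counts as a hit. On the new bond from nitrogen to hydrogen: the forecast of 1.40 Å for N9-H5 is 0.03 Å shorter than the calculated value and counts as a hit. On the position of the saddle point: the blind forecast that the transition state would be early does not hold: this is a central transition state. On the height of the barrier: the blind forecast of 27.0 kcal/mol for the barrier lies 14.8 kcal/mol under the calculated value.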